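We begin with the two partners as drawn, the three-atom piece `[CH2:9]=[NH+:5][CH2-:8]` and the ring alkene `FC(F)[C:6]1=[CH:7]CCCC1`. In the first, N5 stands between two carbons: C9 is joined to it by a double bond, and C8 carries the formal negative charge. In the second, a six-membered ring holds the double bond C6-C7, C7 bears one hydrogen, and C6 bears a difluoromethyl group. The other member has the same ring with a trifluoromethyl group on C6, `FC(F)(F)[C:6]1=[CH:7]CCCC1`, and the three-atom partner stays as it is.

Now the whole step for the first member: `[CH2:9]=[NH+:5][CH2-:8].FC(F)[C:6]1=[CH:7]CCCC1>>FC(F)[C@@:6]12CCCC[C@@H:7]1[CH2:8][NH:5][CH2:9]2`. Two bonds form, C9-C6 and C8-C7, while C9-N5 and C6-C7 each drop to a single bond. The atoms C6, C7, C8, N5 and C9 close a new five-membered ring fused to the six-membered one. So the group we varied sits directly on an atom that gains a bond, and C6 ends up with four carbon neighbours.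

What should one extra fluorine do there? The forecaster reasoned that both groups would pull electron density out of the alkene. It argued that the trifluoromethyl group would be the stronger acceptor and should give the lower barrier. The forecaster judged that the size of that group would oppose this advantage at a carbon becoming quaternary. The forecaster concluded that the electronic term would outweigh the penalty of size. It guessed the width of the gap as well.

What follows is electronic energy at ωB97M-V/def2-TZVP on geometries from B3LYP-D3(BJ)/def2-SVP in the gas phase, with each barrier counted from the separated molecules, wherever nothing else is named. The blind forecast that the trifluoromethyl member would have the lower barrier holds: the barrier in electronic energy above the separated molecules at ωB97M-V/def2-TZVP//B3LYP-D3(BJ)/def2-SVP in the gas phase for the trifluoromethyl member, 0.8 kcal/mol, is lower than that for the difluoromethyl member, 3.2 kcal/mol. On the width, the blind forecast of 1.5 kcal/mol for the gap by which the trifluoromethyl member would lie below the other, both barriers taken in electronic energy above the separated molecules at ωB97M-V/def2-TZVP//B3LYP-D3(BJ)/def2-SVP in the gas phase, came out 0.9 kcal/mol too small, which counts as a hit. Read as one difference between the members, the barrier in electronic energy above the separated molecules at ωB97M-V/def2-TZVP//B3LYP-D3(BJ)/def2-SVP in the gas phase of the difluoromethyl member lies 2.4 kcal/mol above that of the trifluoromethyl member.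

Let us turn to the two transition states. By bond order is meant the Wiberg bond order in the IAO basis, by charge the IAO charge, at B3LYP-D3(BJ)/def2-SVP. The group we changed sits on C6, at one end of C9-C6, and the partner bond at the other end of the alkene is C8-C7. How do these two stand in each member? At the transition state of the difluoromethyl member, C8-C7 and C9-C6 are about equally far along, and at the transition state of the trifluoromethyl member, C8-C7 and C9-C6 are about equally far along. As for the place on the path, the transition state is early in both members.

Next we look at the atom that carries the group, where the charge on C6 at the transition state of the difluoromethyl member, -0.07 e, is more positive than that at the transition state of the trifluoromethyl member, -0.10 e. Beyond C6, the two members are about the same in the mean share of their change in bond order that the two forming bonds have made, the charge on C9, the charge on C8, the charge on C7 and the synchronicity, all at the transition state.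

Where does the step end? At the product, the reaction energy in electronic energy between the separate, relaxed molecules of the two sides at ωB97M-V/def2-TZVP//B3LYP-D3(BJ)/def2-SVP in the gas phase for the difluoromethyl member, -70.5 kcal/mol, is higher than that for the trifluoromethyl member, -71.9 kcal/mol. Last on the board, the barrier in electronic energy above the separated molecules at B3LYP-D3(BJ)/def2-SVP in the gas phase for the difluoromethyl member, 0.0 kcal/mol, is higher than that for the trifluoromethyl member, -2.4 kcal/mol.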